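`F[C:3]([CH:8]=[CH2:5])=[CH2:9].O=C/[CH:4]=[CH:1]/C(F)(F)F`

Let us draw the ring in which the bonds change: C1, C4, C5, C8, C3, C9, and back to C1. At the saddle point these reacting atoms make a ring of six, in the exo arrangement, with the diene s-cis. The diene is `F[C:3]([CH:8]=[CH2:5])=[CH2:9]`, with a fluorine on C3. Its partner is `O=C/[CH:4]=[CH:1]/C(F)(F)F`, where C4 bears the aldehyde group and C1 bears the trifluoromethyl group.

We read the changes off the drawing. C5-C4 forms and C9-C1 forms, two new bonds. C5-C8 drops to a single bond, C3-C9 drops to a single bond, and C4-C1 drops to a single bond. C8-C3 rises to a double bond. What we end with is `O=C[C@H:4]1[CH2:5][CH:8]=[C:3](F)[CH2:9][C@@H:1]1C(F)(F)F`, a cyclohexene that keeps the fluorine on its double bond.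

Now we need energies, and for those a convention: the level is B3LYP-D3(BJ)/def2-SVP in the gas phase and the energies are given in electronic energy, unless something else is named; a barrier is counted from the separated molecules. The saddle point and the minima on both sides are optimised there, and every other level is a single point on those geometries. How high is the climb at the geometry's own level? What comes out is a barrier in electronic energy above the separated molecules at B3LYP-D3(BJ)/def2-SVP in the gas phase that comes to 7.1 kcal/mol.

What do the other levels give for the same saddle point? We take them by name, one after another. We begin with a barrier in electronic energy above the separated molecules at B3LYP/6-31G(d)//B3LYP-D3(BJ)/def2-SVP in the gas phase that comes to 16.5 kcal/mol. Beside it we write a barrier in electronic energy above the separated molecules at B3LYP-D3(BJ)/def2-TZVP//B3LYP-D3(BJ)/def2-SVP in the gas phase that comes to 12.5 kcal/mol. Next on the board goes a barrier in electronic energy above the separated molecules at PBE0-D3(BJ)/def2-SVP//B3LYP-D3(BJ)/def2-SVP in the gas phase that comes to 5.4 kcal/mol. Then we have a barrier in electronic energy above the separated molecules at ωB97X-D/def2-SVP//B3LYP-D3(BJ)/def2-SVP in the gas phase that comes to 10.9 kcal/mol. The row closes with a barrier in electronic energy above the separated molecules at ωB97X-D/6-311+G(d,p)//B3LYP-D3(BJ)/def2-SVP in the gas phase that comes to 14.1 kcal/mol.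

The reaction energies get a corner of their own. Where the geometries were found, the calculation has a -49.6 kcal/mol reaction energy in electronic energy between the separate, relaxed molecules of the two sides at B3LYP-D3(BJ)/def2-SVP in the gas phase. In the same order as above we note a -39.2 kcal/mol reaction energy in electronic energy between the separate, relaxed molecules of the two sides at B3LYP/6-31G(d)//B3LYP-D3(BJ)/def2-SVP in the gas phase. Under it stands a -39.8 kcal/mol reaction energy in electronic energy between the separate, relaxed molecules of the two sides at B3LYP-D3(BJ)/def2-TZVP//B3LYP-D3(BJ)/def2-SVP in the gas phase. We add a -60.1 kcal/mol reaction energy in electronic energy between the separate, relaxed molecules of the two sides at PBE0-D3(BJ)/def2-SVP//B3LYP-D3(BJ)/def2-SVP in the gas phase. We continue with a -57.8 kcal/mol reaction energy in electronic energy between the separate, relaxed molecules of the two sides at ωB97X-D/def2-SVP//B3LYP-D3(BJ)/def2-SVP in the gas phase. The corner ends with a -50.8 kcal/mol reaction energy in electronic energy between the separate, relaxed molecules of the two sides at ωB97X-D/6-311+G(d,p)//B3LYP-D3(BJ)/def2-SVP in the gas phase.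

How far does each barrier lie from that of the geometry's own level? We go through the list once again. In electronic energy in the gas phase, the change from B3LYP-D3(BJ)/def2-SVP to B3LYP/6-31G(d)//B3LYP-D3(BJ)/def2-SVP raises the barrier, counted from the separated molecules, by 9.4 kcal/mol. In electronic energy in the gas phase, the change from B3LYP-D3(BJ)/def2-SVP to B3LYP-D3(BJ)/def2-TZVP//B3LYP-D3(BJ)/def2-SVP raises the barrier, counted from the separated molecules, by 5.4 kcal/mol. In electronic energy in the gas phase, the change from B3LYP-D3(BJ)/def2-SVP to PBE0-D3(BJ)/def2-SVP//B3LYP-D3(BJ)/def2-SVP lowers the barrier, counted from the separated molecules, by 1.7 kcal/mol. In electronic energy in the gas phase, the change from B3LYP-D3(BJ)/def2-SVP to ωB97X-D/def2-SVP//B3LYP-D3(BJ)/def2-SVP raises the barrier, counted from the separated molecules, by 3.8 kcal/mol. In electronic energy in the gas phase, the change from B3LYP-D3(BJ)/def2-SVP to ωB97X-D/6-311+G(d,p)//B3LYP-D3(BJ)/def2-SVP raises the barrier, counted from the separated molecules, by 7.0 kcal/mol.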